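How far along its path does the saddle point of this step lie, and does it stand where the others of its kind stand?

Let's take it from the drawings and start with what is attached to the reacting atoms. One partner is `[BH3-:9][NH3+:1]`. Boron B9 and nitrogen N1 are bonded to each other. B9 carries three hydrogens, one of them named H9, and N1 carries three hydrogens, one of them named H1. As drawn, B9 has a formal negative charge and N1 a formal positive charge. This partner holds no carbon at all.

The other partner is `c1ccc([C:7](C2CC2)=[O:5])nc1`. Its carbon C7 is double-bonded to oxygen O5 and carries two groups. One is a cyclopropyl group, a three-membered ring of carbons. The other is a six-membered pyridine ring, bonded to C7 through the ring carbon right next to the ring nitrogen. O5 is bonded to C7 and to nothing else. Neither ring carries a substituent of its own.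

Now put the two sides next to each other: `[BH3-:9][NH3+:1].c1ccc([C:7](C2CC2)=[O:5])nc1>>[BH2:9][NH2:1].c1ccc([C@H:7](C2CC2)[OH:5])nc1`.

The step drawn here, read from left to right, is a transfer of two hydrogens from an amine borane to a carbonyl group.

Compare the atoms on the left and on the right. On the left, H1 is bonded to N1 and H9 to B9. On the right, the former H1 is bonded to O5 and the former H9 to C7. Two bonds form, H1-O5 and H9-C7, and two break, H1-N1 and B9-H9. The hydrogen from boron goes to the carbon of the carbonyl group, and the hydrogen from nitrogen goes to its oxygen. C7-O5 drops to a single bond, and all of this is drawn in the same step.

In the product `[OH:5][C@H:7](c1ccccn1)C1CC1`, C7 bears four different groups: the hydroxyl group made of O5 and the former H1, the former H9, the cyclopropyl group and the pyridine ring. It is drawn with a defined configuration. Both rings appear unchanged on the right. In the other product, `[BH2:9][NH2:1]`, B9 and N1 are still bonded to each other, each has two hydrogens left, and neither carries a formal charge.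

How far a bond has come means the share that it has made of its change in Wiberg bond order between the path's two ends; energies are electronic, at B3LYP-D3(BJ)/def2-SVP, in the gas phase, counted from the complex of the two partners.

The step has a barrier of 16.6 kcal/mol and a reaction energy of -6.3 kcal/mol.

At the saddle point H1-O5 measures 1.33 Å (bond order 0.32), H9-C7 measures 1.40 Å (bond order 0.41), H1-N1 measures 1.17 Å (bond order 0.57) and B9-H9 measures 1.36 Å (bond order 0.51).

There the four forming and breaking bonds have come 39% of their way on the mean; in its class, 235 steps computed alike, the median is 38% and eight of ten lie between 34% and 40%: this step lies at the upper edge of that span, within a point of its end.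

Halved at the median of their reaction energies, -17.5 kcal/mol, these steps show a median of 36% at the saddle points of the more downhill half and of 39% in the other half: in this class the bonds have come less far at the saddle points of the more downhill steps; this step is of the less downhill half.

Taken class by class, 167 classes computed alike: the classes' saddle points lie at a median of 26% in the third with the most downhill median reaction energies (-107.9 kcal/mol to -35.0 kcal/mol), 39% in the middle third, 51% in the third at the uphill end (-7.8 kcal/mol to +38.4 kcal/mol); this step's class, at -17.5 kcal/mol, belongs to the middle third; for related steps textbooks know this direction, the more downhill the earlier the saddle point, as the Hammond postulate.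

Within 4 points of the median of this step's class: there lie eight of ten or more of its steps, and so much a next step of the class has to allow for; less far the more downhill that next step is.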